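The ring of atoms in which the bonds change can be read from the reaction as drawn: `Cl[C:1]#[N+:9][N-:7]c1ccccc1.C[C:3]#[C:8]C(F)(F)F>>C[c:3]1[c:1](Cl)[n:9][n:7](-c2ccccc2)[c:8]1C(F)(F)F`. At the transition state the reacting atoms form a ring of five atoms: C1, N9 and N7 from the nitrile imine, C3 and C8 from the alkyne. In the nitrile imine `Cl[C:1]#[N+:9][N-:7]c1ccccc1` the three reacting atoms lie in a chain. C1 bears the chlorine, N9 stands in the middle with a formal positive charge, and N7 bears the phenyl group and a formal negative charge. C1-N9 is drawn as a triple bond and N9-N7 as a single bond. The alkyne `C[C:3]#[C:8]C(F)(F)F` has two different ends on its triple bond C3-C8: C3 bears a methyl group and C8 bears a trifluoromethyl group. The two ends of the chain, C1 and N7, are the atoms that meet the alkyne. C1 pairs with C3 and N7 pairs with C8, so C1-C3 forms and N7-C8 forms: two new bonds in the same step. The opposite pairing, C1 with C8 and N7 with C3, belongs to a different reaction and a different saddle point. No bond breaks, and the product holds every atom of the two reactants. That product is the pyrazole `C[c:3]1[c:1](Cl)[n:9][n:7](-c2ccccc2)[c:8]1C(F)(F)F`. Read around its ring, the atoms run N7, N9, C1, C3, C8 and back to N7, with the phenyl group on N7, the chlorine on C1, the methyl group on C3 and the trifluoromethyl group on C8, while N9 carries no substituent. C1-N9 and C3-C8, triple bonds as drawn in the reactants, stand as ring bonds of the pyrazole. No structure was relaxed in a solvent: each number there rests on single points at the gas-phase geometries and is set against the gas phase; energies are electronic, at B3LYP-D3(BJ)/def2-SVP, the barrier counted from the complex of the two partners; 0.5 kcal/mol or less counts as about the same. For this step the calculation finds a barrier of 6.3 kcal/mol in the gas phase. In the conductor-like model acetonitrile raises the barrier by 0.7 kcal/mol and toluene raises it by 0.4 kcal/mol: the second counts as about the same as in the gas phase. In SMD acetonitrile raises the barrier by 1.0 kcal/mol and toluene raises it by 0.7 kcal/mol. The methyl group on C3 and the trifluoromethyl group on C8 take no part in the bond changes. Which of the two continuum models is used, the conductor-like one or SMD, moves the barrier by no more than 0.5 kcal/mol for either solvent. The charges are IAO charges. The labelled atoms are C1, N9 and N7 of the nitrile imine and C3 and C8 of the alkyne; C1-C3 and N7-C8 form at them, and C1-N9, N9-N7 and C3-C8 change their order. The labelled atoms bear 0.17 e less charge, whatever its sign, at the transition state than at the reactant end of the path. In every 100 steps computed alike whose labelled atoms bear over 0.10 e less charge, signs aside, at the transition state, acetonitrile in the conductor-like model lowers the barrier in 31, raises it in 33 and leaves it about the same in 36: this step belongs to the 33 with the higher barrier; in SMD acetonitrile raises this step's barrier.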